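`N#CC[N:8]=[N+:3]=[N-:9].CCO[C:4](C)=[CH2:1]`

What does an ethoxy group in place of one of the two methyl groups on C4 do to the addition of the azide `N#CCN=[N+]=[N-]` to an alkene?

The ethoxy member pairs this azide with `C=C(C)OCC`, the methyl member with `C=C(C)C`. The ethoxy member runs as `N#CC[N:8]=[N+:3]=[N-:9].CCO[C:4](C)=[CH2:1]>>CCO[C@@:4]1(C)[N:8](CC#N)[N:3]=[N:9][CH2:1]1`, the methyl member as `N#CC[N:8]=[N+:3]=[N-:9].C[C:4](C)=[CH2:1]>>C[C:4]1(C)[N:8](CC#N)[N:3]=[N:9][CH2:1]1`. The azide reacts through N8, which carries the cyanomethyl group, and through the terminal N9, with N3 between them. Two new bonds form, N8-C4 and N9-C1, while C4-C1 and N8-N3 each drop to a single bond, and the product holds a ring of five atoms. The varied group therefore sits directly on an atom that gains a bond, while C1, the methylene end of the alkene, carries no substituent in either member.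

Three things are open. Does the barrier change, and in which direction? What does the group do at the transition state, where N8-C4 and N9-C1 are forming? Where does the step end?

The barrier comes at the start, and for all that follows, energies are given in electronic energy at ωB97M-V/def2-TZVP//B3LYP-D3(BJ)/def2-SVP in the gas phase, unless something else is named, and a barrier is counted from the separated molecules. In the calculation, from the methyl member to the ethoxy member the barrier in electronic energy above the separated molecules at ωB97M-V/def2-TZVP//B3LYP-D3(BJ)/def2-SVP in the gas phase goes down by 1.6 kcal/mol, from 18.9 kcal/mol to 17.3 kcal/mol.

Now the transition states, one bond at a time, and here by bond order is meant the Wiberg bond order in the IAO basis, at B3LYP-D3(BJ)/def2-SVP. The group stands on C4. The bond to ask about at that atom is N8-C4. In the optimised structures, the share of its change in bond order that N8-C4 has made at the transition state of the methyl member, 28%, is larger than that at the transition state of the ethoxy member, 20%.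

What of the other new bond, N9-C1, at the methylene end? For this bond, the share of its change in bond order that N9-C1 has made at the transition state of the ethoxy member, 44%, is larger than that at the transition state of the methyl member, 38%.

Which of the two bonds has come further in the ethoxy member? The computed structure settles it: at the transition state of the ethoxy member, N8-C4 is less advanced than N9-C1.

How far has each transition state come over both bonds? The mean share of their change in bond order that the two forming bonds have made at the transition state of the methyl member, 33%, and that at the transition state of the ethoxy member, 32%, are about the same. As for its place on the path, the transition state is early in both members.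

How evenly do the two bonds change in each member? The synchronicity at the transition state of the ethoxy member, 0.64, is smaller than that at the transition state of the methyl member, 0.84.

Where does the step end? The products are the rings `CCO[C@]1(C)CN=NN1CC#N` and `CC1(C)CN=NN1CC#N`, and for these the reaction energy in electronic energy between the separate, relaxed molecules of the two sides at ωB97M-V/def2-TZVP//B3LYP-D3(BJ)/def2-SVP in the gas phase for the methyl member, -32.7 kcal/mol, and that for the ethoxy member, -33.1 kcal/mol, are about the same.

The geometries themselves come with their own pair of barriers: the barrier in electronic energy above the separated molecules at B3LYP-D3(BJ)/def2-SVP in the gas phase for the ethoxy member, 9.5 kcal/mol, is lower than that for the methyl member, 12.2 kcal/mol.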